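In `c1cc([C:3]#[N+:7][N-:1][C:8]2=[C:10]([CH3:2])CCC2)co1>>c1cc(/[CH:3]=[N:7]/[N:1]=[C:8]2/CCC[C:10]2=[CH2:2])co1` the bond to be made is H2-C3 and the bond to be broken is H2-C2. As drawn, from left to right, this step is a [1,6] shift of hydrogen from a methyl group, cis to the dipole on the far carbon of the vinyl group, to the nitrile carbon of an N-vinyl nitrile imine, giving an azine. This shift is one of two rival steps of this nitrile imine, and this calculation does not show it to beat the other, ring closure to a 4H-pyrazole. The reactant is a nitrile imine with a furan ring on C3, which bears no hydrogen. C3 is triple-bonded to N7, which carries the formal positive charge, and N7 is bonded to N1, which carries the formal negative charge. N1 is attached to C8 of a cyclopentene ring, whose ring double bond is C8-C10. C10 bears the methyl group of C2, and H2 is one of the hydrogens of that methyl group. In the product, an azine, C3 bears the former H2 and the furan ring, and N7-C3 drops to a double bond. C8-N1 rises to a double bond, C10-C8 drops to a single bond, and C2-C10 rises to a double bond, which makes C2 a methylene end on C10, outside the ring. N7 and N1 are now neutral, and the new chain runs from C3 through N7 and N1 to C8, with a carbon-nitrogen double bond at each end. Barriers from the reactant at its lowest located minimum, in electronic energy, in the gas phase, on geometries optimised at B3LYP-D3(BJ)/def2-SVP. Between B3LYP-D3(BJ)/def2-SVP and ωB97M-V/def2-TZVP this step's barrier moves by +1.7 kcal/mol: from 25.8 kcal/mol to 27.5 kcal/mol. In its class 99 steps are computed alike, median move +1.3 kcal/mol; eight of ten moves range from -0.2 kcal/mol to +2.3 kcal/mol: this step lies inside that span. The median move of the class, +1.3 kcal/mol, falls short of the allowance in size, so the allowance weighs more; take the barrier at B3LYP-D3(BJ)/def2-SVP of a next step computed alike and add the median of its class; the barrier at ωB97M-V/def2-TZVP should lie within 1.5 kcal/mol of that: the sum lay that near in eight of ten or more of the steps counted. Before anything is added, this step's two barriers stand 1.7 kcal/mol apart; the class's median added gives a sum of 27.1 kcal/mol, 0.4 kcal/mol away: within the allowance. This step belongs to the 99 steps counted.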